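What exactly do people mean by "the barrier" when this ring loses carbon monoxide, and which number should I quote?

Start with the drawing, `[O:8]=[C:5]1[CH2:1][CH:9]=[C:7](C2CC2)[CH2:6]1`. The ring has five atoms. C5 carries the carbonyl oxygen O8 and is flanked by two methylene carbons, C1 and C6. C1 is bonded to C9, C6 is bonded to C7, and a double bond joins C7 and C9. C7 also bears the cyclopropyl group, which stays on it through the whole step. C1-C5 and C6-C5 break, C5 leaves with O8 as carbon monoxide, `[C-]#[O+]`, and the open chain `[CH2:1]=[CH:9][C:7](=[CH2:6])C1CC1` remains. C1-C9 rises to a double bond, C7-C6 rises to a double bond, C5-O8 rises to a triple bond, and C9-C7 drops to a single bond.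

That leaves two questions. How high is the saddle point of this step? And how far does its height move when the kind of energy changes?

Let us fix the convention: the level is ωB97M-V/def2-TZVP//B3LYP-D3(BJ)/def2-SVP in the gas phase and the energies are given in electronic energy, unless something else is named; a barrier is counted from the reactant at its lowest located minimum. On that footing the calculation gives a barrier of 56.8 kcal/mol in electronic energy above the reactant at its lowest located minimum at ωB97M-V/def2-TZVP//B3LYP-D3(BJ)/def2-SVP in the gas phase.

Next on the ladder is zero-point energy, with a barrier of 54.4 kcal/mol in electronic energy with zero-point energy above the reactant at its lowest located minimum at ωB97M-V/def2-TZVP//B3LYP-D3(BJ)/def2-SVP in the gas phase. Put as a shift, going from electronic energy to electronic energy with zero-point energy at B3LYP-D3(BJ)/def2-SVP in the gas phase lowers the barrier, counted from the reactant at its lowest located minimum, by 2.4 kcal/mol.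

The enthalpy of activation is the difference in enthalpy between the saddle point and the reactant, counting the electronic, zero-point and thermal energy of both. For this step enthalpy comes out with a barrier of 54.7 kcal/mol in enthalpy above the reactant at its lowest located minimum at ωB97M-V/def2-TZVP//B3LYP-D3(BJ)/def2-SVP in the gas phase. As a shift, going from electronic energy to enthalpy at B3LYP-D3(BJ)/def2-SVP in the gas phase lowers the barrier, counted from the reactant at its lowest located minimum, by 2.1 kcal/mol.

Free energy is the next rung, and the harmonic treatment yields a barrier of 53.9 kcal/mol in free energy (harmonic, 1 atm) above the reactant at its lowest located minimum at ωB97M-V/def2-TZVP//B3LYP-D3(BJ)/def2-SVP in the gas phase. Its shift reads the same way: going from electronic energy to free energy (harmonic, 1 atm) at B3LYP-D3(BJ)/def2-SVP in the gas phase lowers the barrier, counted from the reactant at its lowest located minimum, by 2.8 kcal/mol. The low modes after Grimme come next, with a barrier of 54.0 kcal/mol in free energy (low modes after Grimme, 1 atm) above the reactant at its lowest located minimum at ωB97M-V/def2-TZVP//B3LYP-D3(BJ)/def2-SVP in the gas phase.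

The standard state is the remaining choice: the harmonic treatment shows a barrier of 53.9 kcal/mol in free energy (harmonic, 1 M) above the reactant at its lowest located minimum at ωB97M-V/def2-TZVP//B3LYP-D3(BJ)/def2-SVP in the gas phase, and the treatment after Grimme shows a barrier of 54.0 kcal/mol in free energy (low modes after Grimme, 1 M) above the reactant at its lowest located minimum at ωB97M-V/def2-TZVP//B3LYP-D3(BJ)/def2-SVP in the gas phase.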